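Six atoms form the ring in which the bonds change at the transition state of `Br[C:1]([CH:9]=[CH2:5])=[CH2:8].CS[C:6]1=[CH:3]C(=O)C=CC1=O>>CS[C@@:6]12C(=O)C=CC(=O)[C@@H:3]1[CH2:8][C:1](Br)=[CH:9][CH2:5]2`: C5, C9, C1 and C8 of the bromine-bearing partner, and C6 and C3 of the partner with the methylthio group. As drawn, from left to right, this step is a Diels-Alder reaction. C5-C6 and C8-C3 are the two new bonds. As drawn, C5-C9, C1-C8 and C6-C3 each drop to a single bond, and C9-C1 rises to a double bond. The transition state is endo. How high does this saddle point stand? Which kind of energy is quoted, and from which starting point is it counted?

Unless the sentence names something else, read every energy as electronic energy at ωB97M-V/def2-TZVP on geometries from B3LYP-D3(BJ)/def2-SVP in the gas phase and every barrier as measured from the separated molecules. On this convention the step has a barrier of 14.5 kcal/mol above the separated molecules, in electronic energy at ωB97M-V/def2-TZVP//B3LYP-D3(BJ)/def2-SVP in the gas phase. Zero-point energy is the vibrational energy that a molecule retains even in its lowest vibrational state. With that term included, the step has a barrier of 15.8 kcal/mol above the separated molecules, in electronic energy with zero-point energy at ωB97M-V/def2-TZVP//B3LYP-D3(BJ)/def2-SVP in the gas phase. Enthalpy gives a barrier of 15.3 kcal/mol above the separated molecules, in enthalpy at ωB97M-V/def2-TZVP//B3LYP-D3(BJ)/def2-SVP in the gas phase. The passage to free energy brings a barrier of 29.9 kcal/mol above the separated molecules, in free energy (harmonic, 1 atm) at ωB97M-V/def2-TZVP//B3LYP-D3(BJ)/def2-SVP in the gas phase. What does the treatment of the low modes do to this number? The calculation arrives at a barrier of 30.3 kcal/mol above the separated molecules, in free energy (low modes after Grimme, 1 atm) at ωB97M-V/def2-TZVP//B3LYP-D3(BJ)/def2-SVP in the gas phase. The standard state enters next, and the harmonic treatment comes to a barrier of 28.0 kcal/mol above the separated molecules, in free energy (harmonic, 1 M) at ωB97M-V/def2-TZVP//B3LYP-D3(BJ)/def2-SVP in the gas phase. The treatment of low modes after Grimme comes to a barrier of 28.4 kcal/mol above the separated molecules, in free energy (low modes after Grimme, 1 M) at ωB97M-V/def2-TZVP//B3LYP-D3(BJ)/def2-SVP in the gas phase.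

From where is the barrier counted? The two partners also form a complex at the reactant end of the path, and this minimum is a second zero. From this zero the step has a barrier of 18.3 kcal/mol above the complex of the two partners, in electronic energy at ωB97M-V/def2-TZVP//B3LYP-D3(BJ)/def2-SVP in the gas phase. The free-energy count from the same zero, with low modes after Grimme, comes to a barrier of 20.4 kcal/mol above the complex of the two partners, in free energy (low modes after Grimme, 1 atm) at ωB97M-V/def2-TZVP//B3LYP-D3(BJ)/def2-SVP in the gas phase. How far apart do the two zeros lie? Counted from the complex of the two partners the barrier in electronic energy at B3LYP-D3(BJ)/def2-SVP in the gas phase is 6.5 kcal/mol higher than counted from the separated molecules. The depth of the complex is no sharp number here: in a double-zeta basis close partners borrow each other's basis functions, and that lowers both the complex and the transition state by a few kcal/mol against the separated molecules.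

Where does the step lead? The path has a -32.0 kcal/mol reaction energy between the minima at the two ends of the path, in electronic energy at B3LYP-D3(BJ)/def2-SVP in the gas phase. The step has a -36.9 kcal/mol reaction energy between the minima at the two ends of the path, in electronic energy at ωB97M-V/def2-TZVP//B3LYP-D3(BJ)/def2-SVP in the gas phase.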